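`C[CH:9]=O.C/[C:7](O)=[C:2](/N)O`

Which of the bonds around C2, C7, C9 and H9 have to be made and broken in `C[CH:9]=O.C/[C:7](O)=[C:2](/N)O>>C[C:9](=O)[C@:2](N)(O)[C@@H:7](C)O`? The bonds that change in this step: a carbon-carbon bond forms, a carbon-hydrogen bond forms, a carbon-hydrogen bond breaks and a carbon-carbon double bond becomes a single bond; the members of its class, steps that start from two molecules, drawn from a public data set and recomputed here, share this pattern. Membership goes by the changing bonds and by which of them share an atom, not by what else the molecules bear; the largest member has 10 non-hydrogen atoms.

What are the two molecules? `C[CH:9]=O` is acetaldehyde. Its aldehyde carbon C9 carries a methyl group, a doubly bonded oxygen and H9. `C/[C:7](O)=[C:2](/N)O` is an alkene whose double bond joins C2 and C7. C7 carries a methyl group and a hydroxyl group, while C2 carries an amino group and a hydroxyl group. Neither alkene carbon bears a hydrogen as drawn.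

Which atoms exchange partners? H9 moves from C9 to C7: the C9-H9 bond breaks and the C7-H9 bond forms. C9 attaches to the other alkene carbon, and the new bond is C2-C9. C2-C7 drops to a single bond.

What shape do the reacting atoms take at the saddle point? There, C2, C7, H9 and C9 form a ring of four atoms.

What is new in the product, `C[C:9](=O)[C@:2](N)(O)[C@@H:7](C)O`? The two molecules have become one. C9 is now a ketone carbon bonded to C2. C2 bears its amino and hydroxyl groups, C7 and C9. C7 bears the former H9, its methyl and hydroxyl groups, and C2. Both C2 and C7 are drawn as stereocentres.

Geometries from B3LYP-D3(BJ)/def2-SVP; on them electronic energies in the gas phase, barriers from the separated molecules.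

The barrier of this step: 27.7 kcal/mol at B3LYP/def2-SVP; 20.8 kcal/mol at B3LYP-D3(BJ)/def2-SVP; the move, -6.9 kcal/mol. The 86 steps of its class computed alike show -5.7 kcal/mol in the median for that change, eight of ten between -7.4 kcal/mol and -4.2 kcal/mol: this step lies inside that span. The barrier at B3LYP-D3(BJ)/def2-SVP of a next step computed alike is estimated by its barrier at B3LYP/def2-SVP with the class's median added, give or take 1.7 kcal/mol: of the steps counted, eight of ten or more bear that out. Taken as it is, this step's barrier at B3LYP/def2-SVP misses the one at B3LYP-D3(BJ)/def2-SVP by 6.9 kcal/mol; the sum with the median, 22.0 kcal/mol, is 1.2 kcal/mol off, within the allowance. The 86 steps counted include this step.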